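`[CH2:4]=[N+:8]=[N-:1].COC(=O)[C:7](SC)=[CH2:6]>>COC(=O)[C@:7]1(SC)[N:1]=[N:8][CH2:4][CH2:6]1`

`[CH2:4]=[N+:8]=[N-:1].CC[C:7](C(=O)OC)=[CH2:6]>>CC[C@:7]1(C(=O)OC)[N:1]=[N:8][CH2:4][CH2:6]1`

The two reactions drawn here belong to one class: read from left to right, each is a 1,3-dipolar cycloaddition of a diazo compound to an alkene.

Both the methylthio member and the ethyl member start from diazomethane, a chain of three atoms: the carbon C4 is double-bonded to the central nitrogen N8, which bears the positive formal charge, and N8 is double-bonded to the terminal nitrogen N1, which bears the negative one. The partner in both is an alkene with a methylene end, C6, double-bonded to C7, and C7 carries a methyl ester group. Two bonds form in each reaction: C4-C6 joins the diazo carbon to the methylene end, and N1-C7 joins the terminal nitrogen to the substituted alkene carbon. No bond is drawn as breaking; C4-N8 drops to a single bond, and C6-C7 drops to a single bond. The one group that differs is the other substituent on C7, an atom of the new N1-C7 bond: the methylthio member has a methylthio group there, attached through sulfur, and the ethyl member has an ethyl group, attached through carbon. Each product is a ring of five atoms, in the sequence C4, C6, C7, N1, N8, with a nitrogen-nitrogen double bond. In that ring, C7 holds the methyl ester group and the varied group, and C4 and C6 are methylene carbons.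

At 1.0 kcal/mol or less a gap counts as too close to call; each structure is the one optimised at B3LYP-D3(BJ)/def2-SVP, whatever the level of its energy; the barriers are given in electronic energy, in the gas phase; both members' barriers are counted from the separated molecules. The methylthio member comes to a barrier of 4.4 kcal/mol at B3LYP-D3(BJ)/def2-SVP, the ethyl member to one of 6.7 kcal/mol: the two lie 2.3 kcal/mol apart, and the methylthio member has the lower barrier. At B3LYP-D3(BJ)/def2-TZVP, the methylthio member has a barrier of 6.5 kcal/mol and the ethyl member one of 9.0 kcal/mol, a gap of 2.5 kcal/mol with the methylthio member as the lower. From B3LYP-D3(BJ)/def2-SVP to B3LYP-D3(BJ)/def2-TZVP the methylthio member's barrier moves by +2.1 kcal/mol and the ethyl member's by +2.3 kcal/mol; the gap between the two, counted as the ethyl member's barrier less the methylthio member's, changes from +2.3 kcal/mol to +2.5 kcal/mol, by 0.2 kcal/mol. Over 122 counted pairs, made of 139 reactions of this class, the same change of level moves a barrier by 2.4 kcal/mol in the median and a pair's gap by 0.3 kcal/mol, sizes without sign; eight of ten gaps move by 0.6 kcal/mol or less; where the gap is called at B3LYP-D3(BJ)/def2-SVP, in 102 pairs, the order holds at B3LYP-D3(BJ)/def2-TZVP in 99, turns in none and is too close to call in 3; this pair is one of those counted. For a further pair of this class, what the gap is at B3LYP-D3(BJ)/def2-SVP serves as the estimate at B3LYP-D3(BJ)/def2-TZVP, and eight of ten stay within 0.6 kcal/mol of that; a single barrier is another matter: its median move, 2.4 kcal/mol, is at least twice the gap's, 0.3 kcal/mol; none of these numbers says how accurate either level is. This pair's own move of the gap, 0.2 kcal/mol, lies within the 0.6 kcal/mol that covers eight cases of ten; and the order stands: the lower barrier is the methylthio member's at B3LYP-D3(BJ)/def2-SVP and at B3LYP-D3(BJ)/def2-TZVP.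

How often such an estimate holds was counted on some computed cases of the class; for further cases it may hold less often.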